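Start with the drawing: `C/[CH:4]=[CH:5]/[CH2:9][O:1]/[CH:8]=[CH:3]/c1ccc([N+](=O)[O-])cc1>>C[C@@H:4]([CH:5]=[CH2:9])[C@H:3](c1ccc([N+](=O)[O-])cc1)[CH:8]=[O:1]`. C3 carries a para-nitrophenyl group and C4 carries a methyl group, while O1 is the ether oxygen that links C8 to C9. C3 sits at the end of the vinyl part of the molecule, and C4 sits at the end of the crotyl part.

As drawn, from left to right, this step is a Claisen-type [3,3]-sigmatropic rearrangement of an allyl vinyl or allyl aryl ether, sulfide or amine.

Two bonds have to change outright: C3-C4 forms and O1-C9 breaks. The rest of the electrons shift along the chain. C8-O1 rises to a double bond and C3-C8 drops to a single bond, so C8 becomes the aldehyde carbon. C9-C5 rises to a double bond and C5-C4 drops to a single bond, which leaves a terminal alkene. In the drawn product, C3 and C4 are both stereocentres. The path in question runs through a boat transition state, with six atoms in the reacting ring.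

The forecaster mistakenly assumed that the oxygen should stabilize positive character developing at the allylic end (the departing oxygen in fact draws electrons away from that end), and reasoned that the carbon-oxygen bond should therefore be further along than the new carbon-carbon bond. The forecaster thought that the nitrophenyl group on C3 should also support a stretched carbon-oxygen bond. It expected the aryl group on C3 and the methyl group on C4 to keep the forming bond long. The forecaster argued that the boat arrangement and the end substituents would push the barrier up, while conjugation with the nitrophenyl group should bring it down slightly.

Now the saddle point itself. The optimised structure has C3-C4 at 2.52 Å and O1-C9 at 2.11 Å at the transition state. The forecast of 2.25 Å for C3-C4 came out 0.27 Å too short. As for the breaking bond, the forecast of 1.95 Å for O1-C9 came out 0.16 Å too short.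

How far has each bond come? Bond orders are Wiberg bond orders in the IAO basis and charges are IAO charges, at B3LYP-D3(BJ)/def2-SVP. The two key bonds stand at a bond order of 0.23 for C3-C4 at the transition state and a bond order of 0.29 for O1-C9. C3-C4 has made 24% of its change in bond order, and O1-C9 has made 69% of its change in bond order. On the aldehyde side, the ring shows a bond order of 1.52 for C8-O1 and a bond order of 1.38 for C3-C8. The alkene side has a bond order of 1.47 for C9-C5 and a bond order of 1.48 for C5-C4.

On average the two forming and breaking bonds stand at 47% of their change in bond order, and the transition state is central. Along the path O1-C9 changes before C3-C4, and the path runs in one stage. On the sequence of the two bonds, the blind forecast that O1-C9 would be further along than C3-C4 at the transition state holds: O1-C9 is further along than C3-C4 at the transition state.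

That leaves the height of the climb. Here the level is ωB97M-V/def2-TZVP//B3LYP-D3(BJ)/def2-SVP in the gas phase, energies are told in electronic energy and a barrier is measured from the reactant at its lowest located minimum, save where something else is named. The calculation gives a barrier of 34.2 kcal/mol in electronic energy above the reactant at its lowest located minimum at ωB97M-V/def2-TZVP//B3LYP-D3(BJ)/def2-SVP in the gas phase. The blind forecast of 32.0 kcal/mol for the barrier in electronic energy above the reactant at its lowest located minimum at ωB97M-V/def2-TZVP//B3LYP-D3(BJ)/def2-SVP in the gas phase came out 2.2 kcal/mol too low.

Where does the step end? The aldehyde closes the path with a -12.8 kcal/mol reaction energy in electronic energy between the reactant and the product, each at its lowest located minimum at ωB97M-V/def2-TZVP//B3LYP-D3(BJ)/def2-SVP in the gas phase.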